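Which bonds change in `CC(C)(C1CCC1)[C:5]#[CH:9].C[S:8][OH:6]>>CC(C)(C1CCC1)[C:5](=[CH2:9])[S@:8](C)=[O:6]`, and what does the barrier of that step look like?

Two bonds have to be made, C9-H6 and C5-S8, and one has to be broken, O6-H6. The step drawn here, read from left to right, is a syn addition of a sulfenic acid to an alkyne over five centres, giving the vinyl sulfoxide. Take the alkyne `[CH:9]#[C:5]C(C)(C)C1CCC1` to begin with. Its triple bond is C9-C5, at the end of the chain: C9 bears one hydrogen, and C5 bears a quaternary carbon. That carbon carries two methyl groups and a cyclobutane ring, four carbons closed on themselves. The other molecule is `C[S:8][OH:6]`. Its sulfur, S8, bears a methyl group and the oxygen O6, and O6 bears H6.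

The product is `[CH2:9]=[C:5]([S@:8](C)=[O:6])C(C)(C)C1CCC1`. C9 has become a methylene end, bearing the former H6 beside the hydrogen it already had. C5 bears S8 beside the quaternary carbon, and C9-C5 is drawn as a double bond. S8 now holds C5, its methyl group and O6 as the sulfoxide oxygen, and it is drawn as a stereocentre; S8-O6, a single bond before, is drawn as a double bond.

One level throughout, B3LYP-D3(BJ)/def2-SVP, geometries and harmonic frequencies included; 298.15 K, ideal gases at 1 atm each; in this class two molecules meet at the saddle point; each barrier is taken from the separated molecules. To reach a free energy of activation the electronic barrier is corrected for zero-point energy, for thermal enthalpy and, through minus the temperature times its change, for entropy. This step's barrier goes from 8.4 kcal/mol in electronic energy to 20.3 kcal/mol in free energy: by +11.9 kcal/mol. +14.0 kcal/mol is the entropy term by itself: where two molecules moved and turned freely, one unit does so at the saddle point, and the rest has become vibration. Four in five corrections among 338 counted steps of this class fall between +9.4 kcal/mol and +12.2 kcal/mol; the median is +10.7 kcal/mol; the step told here lies inside that range. With only the electronic barrier of a further step in hand: add 10.7 kcal/mol, keep 1.5 kcal/mol as margin; at least four of five counted steps lay inside. The rule's answer for this step is 19.1 kcal/mol, the calculated barrier 20.3 kcal/mol; they part by 1.2 kcal/mol: inside the margin.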